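In `CCOC(=O)[C:5]#[N+:4][S-:2]` the ester group stands on C5, which is triply bonded to N4, and N4 carries the terminal sulfur S2. In `[CH:7]#[C:8]C(C)(C)C` the tert-butyl group stands on C8, while C7 carries a hydrogen. The step as a whole is drawn as `CCOC(=O)[C:5]#[N+:4][S-:2].CC(C)(C)[C:8]#[CH:7]>>CCOC(=O)[c:5]1[n:4][s:2][cH:7][c:8]1C(C)(C)C`. The new bonds are C5-C8 and S2-C7. The product has a five-membered ring with the ester group and the tert-butyl group on neighbouring carbons. As drawn, from left to right, this step is a 1,3-dipolar cycloaddition of a nitrile sulfide to an alkyne.

The forecaster reasoned that the ester group on C5 would lower the energy of the dipole's empty orbital, and that the alkyne would act as the electron-rich partner. That pairing was expected to ease the barrier. The ester and tert-butyl groups would have to pass close to each other as C5-C8 forms, and that should work against it. The forecaster judged the dipole intrinsically reactive and weakly bound, which should also keep the barrier down. For the reaction energy, the forecaster reasoned that two pi bonds would be traded for two new sigma bonds. The forecaster mistook one of these pi bonds for a weak carbon-sulfur component of the dipole, but the dipole has no carbon-sulfur bond, and the pi bond it gives up belongs to C5-N4. The forecaster thought that the new ring would bring stabilisation and that the loss of a high-energy dipole would release energy. Compression between the adjacent groups and the alkyne's loss of linearity should offset some of this.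

Only a calculation can put numbers on these expectations. Unless something else is named, an energy here is an electronic energy at ωB97M-V/def2-TZVP on geometries from B3LYP-D3(BJ)/def2-SVP in the gas phase, and a barrier is counted from the separated molecules. For this saddle point the calculation finds an 11.9 kcal/mol barrier in electronic energy above the separated molecules at ωB97M-V/def2-TZVP//B3LYP-D3(BJ)/def2-SVP in the gas phase. The blind forecast of 16.0 kcal/mol for the barrier in electronic energy above the separated molecules at ωB97M-V/def2-TZVP//B3LYP-D3(BJ)/def2-SVP in the gas phase lies 4.1 kcal/mol over the calculated value.

The same saddle point also carries a 16.5 kcal/mol barrier in electronic energy above the complex of the two partners at ωB97M-V/def2-TZVP//B3LYP-D3(BJ)/def2-SVP in the gas phase. Counted from the complex of the two partners the barrier in electronic energy at B3LYP-D3(BJ)/def2-SVP in the gas phase is 6.9 kcal/mol higher than counted from the separated molecules. Keep basis-set superposition in mind: with a double-zeta basis, partners that sit close use each other's basis functions, so the complex and the saddle point both come out a few kcal/mol too low relative to the separated molecules.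

The next thing to vary is the method, with the structures left untouched. On the geometries optimised at B3LYP-D3(BJ)/def2-SVP, the saddle point's and those of the minima on both sides, the barrier in electronic energy above the separated molecules in the gas phase comes to 8.5 kcal/mol at B3LYP-D3(BJ)/def2-SVP, 11.7 kcal/mol at M06-2X/6-31G(d), 10.6 kcal/mol at PBE0-D3(BJ)/def2-TZVP, 13.6 kcal/mol at ωB97X-D/6-311+G(d,p) and 11.9 kcal/mol at ωB97M-V/def2-TZVP. Going through the shifts in turn, set against B3LYP-D3(BJ)/def2-SVP, M06-2X/6-31G(d)//B3LYP-D3(BJ)/def2-SVP raises the barrier, counted from the separated molecules, by 3.2 kcal/mol, both in electronic energy in the gas phase. Likewise, set against B3LYP-D3(BJ)/def2-SVP, PBE0-D3(BJ)/def2-TZVP//B3LYP-D3(BJ)/def2-SVP raises the barrier, counted from the separated molecules, by 2.1 kcal/mol, both in electronic energy in the gas phase. In the same comparison, set against B3LYP-D3(BJ)/def2-SVP, ωB97X-D/6-311+G(d,p)//B3LYP-D3(BJ)/def2-SVP raises the barrier, counted from the separated molecules, by 5.2 kcal/mol, both in electronic energy in the gas phase.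

The step ends in the ring. The two sides show a -89.5 kcal/mol reaction energy in electronic energy between the separate, relaxed molecules of the two sides at ωB97M-V/def2-TZVP//B3LYP-D3(BJ)/def2-SVP in the gas phase. The blind forecast of -76.0 kcal/mol for the reaction energy in electronic energy between the separate, relaxed molecules of the two sides at ωB97M-V/def2-TZVP//B3LYP-D3(BJ)/def2-SVP in the gas phase lies 13.5 kcal/mol over the calculated value. The path itself has a -85.1 kcal/mol reaction energy in electronic energy between the minima at the two ends of the path at ωB97M-V/def2-TZVP//B3LYP-D3(BJ)/def2-SVP in the gas phase. The geometry's own method has a -75.4 kcal/mol reaction energy in electronic energy between the minima at the two ends of the path at B3LYP-D3(BJ)/def2-SVP in the gas phase.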